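The step `CC/[N:2]=[C:9](\C)[O:6][C:5](=O)C1CCC1>>CC[N:2]([C:9](C)=[O:6])[C:5](=O)C1CCC1` has one bond to make, N2-C5, and one to break, O6-C5. The step drawn here, read from left to right, is a Mumm rearrangement. In the reactant, C5 is a carbonyl carbon that bears a cyclobutyl group and is bonded to O6, and O6 is bonded to C9. N2 bears an ethyl group and is doubly bonded to C9, which also bears a methyl group. In the product, N2 holds both carbonyl carbons, C5 and C9, alongside its ethyl group. In the same step, C9-O6 rises to a double bond and C9-N2 drops to a single bond.

How high is the saddle point between these two structures? Does one number describe that height, whatever kind of energy is quoted? One convention comes first: unless something else is named, barriers are counted from the reactant at its lowest located minimum and given in electronic energy, in the gas phase, at ωB97M-V/def2-TZVP//B3LYP-D3(BJ)/def2-SVP. Starting from the bare electronic energy, the calculation finds a 19.0 kcal/mol barrier in electronic energy above the reactant at its lowest located minimum at ωB97M-V/def2-TZVP//B3LYP-D3(BJ)/def2-SVP in the gas phase.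

What does zero-point energy do to this value? With that term included, the step has an 18.0 kcal/mol barrier in electronic energy with zero-point energy above the reactant at its lowest located minimum at ωB97M-V/def2-TZVP//B3LYP-D3(BJ)/def2-SVP in the gas phase. Going from electronic energy to electronic energy with zero-point energy at B3LYP-D3(BJ)/def2-SVP in the gas phase moves the barrier, counted from the reactant at its lowest located minimum, by 1.0 kcal/mol: the two values count as about the same. Enthalpy is the next kind of energy to consider. Here the computed step has a 17.8 kcal/mol barrier in enthalpy above the reactant at its lowest located minimum at ωB97M-V/def2-TZVP//B3LYP-D3(BJ)/def2-SVP in the gas phase. Going from electronic energy to enthalpy at B3LYP-D3(BJ)/def2-SVP in the gas phase lowers the barrier, counted from the reactant at its lowest located minimum, by 1.2 kcal/mol.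

Free energy comes next, in its harmonic form. The calculation arrives at a 19.4 kcal/mol barrier in free energy (harmonic, 1 atm) above the reactant at its lowest located minimum at ωB97M-V/def2-TZVP//B3LYP-D3(BJ)/def2-SVP in the gas phase. A different treatment of the low modes leads to an 18.7 kcal/mol barrier in free energy (low modes after Grimme, 1 atm) above the reactant at its lowest located minimum at ωB97M-V/def2-TZVP//B3LYP-D3(BJ)/def2-SVP in the gas phase.

A free energy also has a standard state to name. The standard state of a free energy for dissolved species is the reference concentration to which that value refers. On this reference, the harmonic treatment comes out as a 19.4 kcal/mol barrier in free energy (harmonic, 1 M) above the reactant at its lowest located minimum at ωB97M-V/def2-TZVP//B3LYP-D3(BJ)/def2-SVP in the gas phase. Going from electronic energy to free energy (harmonic, 1 M) at B3LYP-D3(BJ)/def2-SVP in the gas phase moves the barrier, counted from the reactant at its lowest located minimum, by 0.4 kcal/mol: the two values count as about the same. The low-mode treatment on the same reference has an 18.7 kcal/mol barrier in free energy (low modes after Grimme, 1 M) above the reactant at its lowest located minimum at ωB97M-V/def2-TZVP//B3LYP-D3(BJ)/def2-SVP in the gas phase.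

Where does the step lead? The path ends with a -18.2 kcal/mol reaction energy in electronic energy between the minima at the two ends of the path at ωB97M-V/def2-TZVP//B3LYP-D3(BJ)/def2-SVP in the gas phase. The same path shows a -20.4 kcal/mol reaction energy in electronic energy between the minima at the two ends of the path at B3LYP-D3(BJ)/def2-SVP in the gas phase.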